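The bonds to be made and broken are read from the reaction as drawn: `CC(=O)OC[C@@:4]1(c2ccccc2)[CH2:1][C:5](=O)[O:8]1>>CC(=O)OC[C:4](c1ccccc1)=[O:8].O=[C:5]=[CH2:1]`. As drawn, from left to right, this step is a [2+2] cycloreversion of a beta-lactone to a ketene and a carbonyl compound. The reactant `CC(=O)OC[C@@:4]1(c2ccccc2)[CH2:1][C:5](=O)[O:8]1` is one molecule built around a four-membered lactone ring of three carbon atoms and one oxygen atom. On the product side stand two molecules: the ketone `CC(=O)OC[C:4](=[O:8])c1ccccc1`, which is phenacyl acetate, and ketene, `[CH2:1]=[C:5]=O`. Two bonds break, C1-C4 and O8-C5, and these two share no atom. No new connection forms between atoms that were unbonded in the reactant. C1-C5 rises to a double bond, and C4-O8 rises to a double bond. Each product takes two atoms of the ring: C4 and O8 belong to the ketone, C1 and C5 to ketene. C4 is the stereocentre of the reactant and bears a phenyl ring and an acetoxymethyl group; in the ketone it is the carbonyl carbon, and the stereocentre is gone. O8, the ring oxygen of the lactone, is the carbonyl oxygen of the ketone. C1 is the methylene carbon of the ring and becomes the methylene end of ketene. C5 carries the exocyclic carbonyl oxygen of the lactone, and in ketene it is the central carbon. Throughout this class one molecule becomes two; each reaction energy is the difference between the separate, relaxed molecules of the two sides: what the product side has, less what the reactant side has; the level is B3LYP-D3(BJ)/def2-SVP in the gas phase, for geometries and harmonic frequencies too. This step's reaction energy is 27.6 kcal/mol in electronic energy and 22.8 kcal/mol with zero-point energy: a correction of -4.8 kcal/mol. The correction is a change in zero-point energy, the energy that every vibration keeps even at absolute zero: one molecule ends as two, so some vibrations have turned into free motion, and the product side holds less zero-point energy. Leaving the class aside and counting all 8,144 computed steps in which one molecule becomes two, none larger than 24 non-hydrogen atoms, the corrections centre on a median of -3.8 kcal/mol, with four in five between -5.0 kcal/mol and -2.4 kcal/mol; for a step whose class is not counted, that gives: electronic reaction energy less 3.8 kcal/mol, margin 1.4 kcal/mol. -5.1 kcal/mol is the median correction of 167 counted steps of this one class; four in five of them lie from -5.8 kcal/mol to -4.6 kcal/mol; the step told here stands inside that range. The finer rule puts the reaction energy with zero-point energy of a further step of the class at its electronic reaction energy less 5.1 kcal/mol, margin 0.7 kcal/mol (how far that range reaches from its median); the margins told here describe the correction's spread, not the reaction energy's accuracy. Here the rule by the count of molecules yields 23.8 kcal/mol and the calculation 22.8 kcal/mol: a gap of 1.0 kcal/mol, inside that rule's margin of 1.4 kcal/mol. The class's rule on this step: 27.6 kcal/mol less 5.1 kcal/mol gives 22.5 kcal/mol, 0.3 kcal/mol from the computed 22.8 kcal/mol, inside the class's margin of 0.7 kcal/mol; of the two the class's rule lands nearer.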